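`COc1cccc([C:4]([O:9][CH2:7][CH:5]=[CH2:6])=[CH2:2])c1`

C4 carries three things as drawn: a benzene ring with a methoxy group in the meta position, the ether oxygen O9, and a double bond to the methylene carbon C2. O9 is joined to C7 of an allyl group, whose double bond links C5 and C6. The reaction as drawn is `COc1cccc([C:4]([O:9][CH2:7][CH:5]=[CH2:6])=[CH2:2])c1>>COc1cccc([C:4](=[O:9])[CH2:2][CH2:6][CH:5]=[CH2:7])c1`.

The step drawn here, read from left to right, is a Claisen-type [3,3]-sigmatropic rearrangement of an allyl vinyl or allyl aryl ether, sulfide or amine.

C2-C6 forms and O9-C7 breaks. In the drawing C4-O9 rises to a double bond and so does C7-C5, while C2-C4 and C5-C6 each drop to a single bond. At the transition state the reacting atoms form a ring of six atoms, a chair.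

What could be foreseen from these groups alone? The forecaster reasoned that a methoxy group in the meta position could not conjugate with the forming carbonyl and should change little. The forecaster judged the step close to an unsubstituted parent case with some acceleration from the aryl group. The forecaster inferred a barrier from that comparison. A pericyclic shift should pass through a single transition state in one stage. The forecaster thought that the aryl group and the oxygen should make O9-C7 loosen before C2-C6 forms. The forecaster reasoned that a carbonyl replacing an enol ether should release much energy, so the transition state should lie early.

The path is now followed at C2, C6, O9 and C7. Energies are given in electronic energy at B3LYP-D3(BJ)/def2-SVP in the gas phase and a barrier is counted from the minimum at the reactant end of the path, unless something else is named, and the bond orders are of Wiberg's kind, in the IAO basis. For C2-C6 and O9-C7 on the way up, 26% of the way along the stretch of the path in which the bonds change, the electronic energy at B3LYP-D3(BJ)/def2-SVP in the gas phase lies 18.2 kcal/mol above the minimum at the reactant end of the path; C2-C6 measures 2.44 Å (bond order 0.17), O9-C7 measures 1.69 Å (0.70).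

Where does the transition state lie? The transition state lies at 41% of the stretch of the path in which the bonds change. On the place of the saddle point, the blind forecast that the transition state would be early does not hold: at the transition state the two forming and breaking bonds stand, on average, at 41% of their change in bond order; under 40% counts as early and over 60% as late, so it is central; the per cent of the stretch measures something else, the place on the way.

How high is that saddle point? The climb comes out as a 27.2 kcal/mol barrier above the minimum at the reactant end of the path, in electronic energy at ωB97M-V/def2-TZVP//B3LYP-D3(BJ)/def2-SVP in the gas phase. Beside it stands a 21.7 kcal/mol barrier above the minimum at the reactant end of the path, in electronic energy at B3LYP-D3(BJ)/def2-SVP in the gas phase. The blind forecast of 28.0 kcal/mol for the barrier in electronic energy above the minimum at the reactant end of the path at B3LYP-D3(BJ)/def2-SVP in the gas phase turned out 6.3 kcal/mol too high.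

Do O9-C7 and C2-C6 change one after the other? The blind forecast that O9-C7 would change before C2-C6 along the path has the numbers leaning for it: they put O9-C7 ahead, though not by enough on every measure for a firm call. O9-C7 has made half of its change by 42% of the stretch of the path in which the bonds change, and C2-C6 has made half of its change by 53% of that stretch.

As to the course of the whole path, the blind forecast that the path would run in one stage holds: along the path the bonds change in one stage.

Past the saddle point, for C2-C6 and O9-C7, 75% of the way along the stretch of the path in which the bonds change, the electronic energy at B3LYP-D3(BJ)/def2-SVP in the gas phase lies 7.4 kcal/mol above the minimum at the reactant end of the path; C2-C6 measures 1.92 Å (bond order 0.76), O9-C7 measures 2.19 Å (0.13).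

The point at 75% of that stretch is not the path's end: its energy stands 29.9 kcal/mol above the minimum at the product end of the path. The step as a whole shows a -22.5 kcal/mol reaction energy between the minima at the two ends of the path, in electronic energy at B3LYP-D3(BJ)/def2-SVP in the gas phase.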